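Given the step `C[CH:4]=[N+:1]=[N-:8].C/[CH:6]=[N:2]/c1ccc(F)cc1>>C[C@H:4]1[N:1]=[N:8][N:2](c2ccc(F)cc2)[C@@H:6]1C`, which bonds change, what is its barrier in two kinds of calculation, where does it stand among the steps of its class, and what allowance does a next step of the class take? As drawn, from left to right, this step is a 1,3-dipolar cycloaddition of a diazo compound to an imine.

A methyl group and a hydrogen sit on C4, the carbon end of the diazo compound, and the same pair sits on C6, the carbon of the imine. Next to C4 stands N1, which bears the formal positive charge, and beyond it lies the terminal N8, which bears the formal negative charge. Next to C6 stands N2, whose substituent is a phenyl ring carrying fluorine at the para position. As drawn, C4 is double-bonded to N1, N1 is double-bonded to N8, and C6 is double-bonded to N2.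

Two bonds form, each between the two molecules. C4-C6 forms, joining the two carbon atoms that bear the methyl groups. N8-N2 forms, joining the terminal nitrogen of the diazo unit to the imine nitrogen. C4-N1 drops to a single bond, and C6-N2 drops to a single bond. N1 and N8 are joined by a double bond in the drawings of both the diazo compound and the product. Every atom of both reactants ends up in the one product.

The product holds a new five-membered ring of C4, N1, N8, N2 and C6, with three adjacent nitrogen atoms. In it C4 and C6 each keep their methyl group and hydrogen and are stereocentres as drawn, N2 keeps the fluorophenyl group and has three single bonds, and the formal charges on N1 and N8 are gone.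

Electronic energies in the gas phase, barriers from the separated molecules; both levels on geometries from B3LYP-D3(BJ)/def2-SVP. -8.5 kcal/mol: by so much this step's barrier moves from B3LYP/def2-SVP, 20.4 kcal/mol, to B3LYP-D3(BJ)/def2-SVP, 11.9 kcal/mol. Of its class 54 steps are computed alike: for them that move has a median of -8.5 kcal/mol, and eight of ten lie between -10.2 kcal/mol and -6.6 kcal/mol: this step lies inside that span. A next step of this class computed alike: its barrier at B3LYP/def2-SVP plus the class's median, give or take 1.9 kcal/mol, is what to expect at B3LYP-D3(BJ)/def2-SVP: it held in eight of ten or more of these steps. For this step the sum is 11.9 kcal/mol and the barrier at B3LYP-D3(BJ)/def2-SVP 11.9 kcal/mol: 0.0 kcal/mol apart, within the allowance; taken as it is, the barrier at B3LYP/def2-SVP misses that at B3LYP-D3(BJ)/def2-SVP by 8.5 kcal/mol; this step is one of the 54 steps counted.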